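`CCO[C:4](=[CH2:8])/[CH:2]=[CH:9]\[CH:7]=[CH:10]/[CH3:1]`

We start at the board with what sits on the atoms that must react: C8 is a methylene end doubly bonded to C4, C4 carries the ethoxy group, and at the far end of the chain C1 is a methyl carbon attached to C10. Here is the step as drawn: `CCO[C:4](=[CH2:8])/[CH:2]=[CH:9]\[CH:7]=[CH:10]/[CH3:1]>>CCO/[C:4]([CH3:8])=[CH:2]/[CH:9]=[CH:7]\[CH:10]=[CH2:1]`.

As drawn, from left to right, this step is a [1,7]-sigmatropic hydrogen shift.

Reading across the arrow, we see H1 leave C1: the H1-C1 bond breaks and the H1-C8 bond forms. C1-C10, C7-C9 and C2-C4 each rise to a double bond, while C10-C7, C9-C2 and C4-C8 each drop to a single bond.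

How hard should this be? The forecaster pictured the hydrogen passing across a helically twisted chain. The forecaster reasoned that the lone pair of the ethoxy group would push electron density into the chain. It expected this push to stabilise a saddle point with some protic character on the migrating hydrogen. It expected the barrier to sit somewhat beneath that of the parent hydrocarbon.

And the balance between the two ends? The forecaster reasoned that a more substituted internal double bond bearing the ethoxy group would stabilise the product. The forecaster judged that the new bare vinyl end would cost about as much as losing the old methylene alkene would gain. It concluded that the product should lie slightly beneath the reactant.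

Now we fix our convention: barriers are counted from the reactant at its lowest located minimum; unless something else is named they are given in electronic energy, in the gas phase, at ωB97M-V/def2-TZVP//B3LYP-D3(BJ)/def2-SVP. The calculation finds a barrier of 29.8 kcal/mol in electronic energy above the reactant at its lowest located minimum at ωB97M-V/def2-TZVP//B3LYP-D3(BJ)/def2-SVP in the gas phase. The blind forecast of 24.0 kcal/mol for the barrier in electronic energy above the reactant at its lowest located minimum at ωB97M-V/def2-TZVP//B3LYP-D3(BJ)/def2-SVP in the gas phase came out 5.8 kcal/mol too low.

Let us walk through the kinds of energy from here. Zero-point energy is the vibrational energy that a molecule keeps even in its lowest state. With that term in place, we have a barrier of 27.1 kcal/mol in electronic energy with zero-point energy above the reactant at its lowest located minimum at ωB97M-V/def2-TZVP//B3LYP-D3(BJ)/def2-SVP in the gas phase. As a shift, going from electronic energy to electronic energy with zero-point energy at B3LYP-D3(BJ)/def2-SVP in the gas phase lowers the barrier, counted from the reactant at its lowest located minimum, by 2.7 kcal/mol.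

Enthalpy is next, and here we read a barrier of 26.2 kcal/mol in enthalpy above the reactant at its lowest located minimum at ωB97M-V/def2-TZVP//B3LYP-D3(BJ)/def2-SVP in the gas phase. The harmonic treatment then brings us to a barrier of 28.9 kcal/mol in free energy (harmonic, 1 atm) above the reactant at its lowest located minimum at ωB97M-V/def2-TZVP//B3LYP-D3(BJ)/def2-SVP in the gas phase. Viewed as a shift, going from electronic energy to free energy (harmonic, 1 atm) at B3LYP-D3(BJ)/def2-SVP in the gas phase moves the barrier, counted from the reactant at its lowest located minimum, by 0.9 kcal/mol, which counts as about the same.

Turning to the low modes, we arrive at a barrier of 28.5 kcal/mol in free energy (low modes after Grimme, 1 atm) above the reactant at its lowest located minimum at ωB97M-V/def2-TZVP//B3LYP-D3(BJ)/def2-SVP in the gas phase. The standard state comes last, and the harmonic treatment there has a barrier of 28.9 kcal/mol in free energy (harmonic, 1 M) above the reactant at its lowest located minimum at ωB97M-V/def2-TZVP//B3LYP-D3(BJ)/def2-SVP in the gas phase. With the low modes after Grimme, we finish on a barrier of 28.5 kcal/mol in free energy (low modes after Grimme, 1 M) above the reactant at its lowest located minimum at ωB97M-V/def2-TZVP//B3LYP-D3(BJ)/def2-SVP in the gas phase.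

So where does the step lead? The path closes with a reaction energy in electronic energy between the minima at the two ends of the path at ωB97M-V/def2-TZVP//B3LYP-D3(BJ)/def2-SVP in the gas phase that comes to -2.6 kcal/mol. We also note a reaction energy in electronic energy between the minima at the two ends of the path at B3LYP-D3(BJ)/def2-SVP in the gas phase that comes to -3.3 kcal/mol. The two sides have a reaction energy in electronic energy between the separate, relaxed molecules of the two sides at ωB97M-V/def2-TZVP//B3LYP-D3(BJ)/def2-SVP in the gas phase that comes to -2.9 kcal/mol. The blind forecast of -2.0 kcal/mol for the reaction energy in electronic energy between the separate, relaxed molecules of the two sides at ωB97M-V/def2-TZVP//B3LYP-D3(BJ)/def2-SVP in the gas phase came out 0.9 kcal/mol too high, which counts as a hit.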